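Reacting atoms as drawn, from `[H]/N=[C:6](/OC)[O:4][CH:3]=O>>[H]/N=[CH:6]/OC.O=[C:3]=[O:4]`: C6 is the carbon of a double bond to a nitrogen that bears one hydrogen, and C6 also carries a methoxy group and O4. O4 links C6 to C3, the carbon of a formyl group, and C3 bears H3 and a doubly bonded oxygen. The steps classed with this one are steps that start from one molecule, taken from two public data sets and computed anew; they share one pattern of bonds with it: a carbon-hydrogen bond forms, a carbon-hydrogen bond breaks, a carbon-oxygen bond breaks and a carbon-oxygen single bond becomes a double bond. The class takes in which changing bonds share an atom and leaves out all else in a structure; in size the members go up to 9 non-hydrogen atoms. The reactant is a single open-chain molecule of seven non-hydrogen atoms, with the formyl group on O4 as its one carbonyl group. C3-H3 breaks, and H3 ends up on C6, where C6-H3 forms. C6-O4 breaks in the same step, and this is the bond whose loss divides the molecule in two. C3-O4 rises to a double bond. At the saddle point C3, O4, C6 and H3, the reacting atoms, form a ring of four atoms. New in the products: C6 now bears the former H3 where O4 stood, which gives methyl formimidate, `[H]/N=C/OC`, and C3 now bears O4 and its carbonyl oxygen, each by a double bond, in carbon dioxide, `O=C=O`. Geometries from B3LYP-D3(BJ)/def2-SVP; on them electronic energies in the gas phase, barriers from the minimum at the reactant end of the path. Between B3LYP-D3(BJ)/def2-SVP and ωB97M-V/def2-TZVP this step's barrier moves by +6.3 kcal/mol: from 55.7 kcal/mol to 62.0 kcal/mol. Of its class 64 steps are computed alike: for them that move has a median of +2.5 kcal/mol, and eight of ten lie between +1.3 kcal/mol and +4.9 kcal/mol: this step lies over the upper end of that span. Take the barrier at B3LYP-D3(BJ)/def2-SVP of a next step computed alike and add the median of its class; the barrier at ωB97M-V/def2-TZVP should lie within 2.4 kcal/mol of that: of the steps counted, eight of ten or more bear that out. With nothing added this step's barriers at B3LYP-D3(BJ)/def2-SVP and at ωB97M-V/def2-TZVP lie 6.3 kcal/mol apart; the sum with the median, 58.2 kcal/mol, is 3.8 kcal/mol off, outside the allowance. This step is one of the 64 steps counted.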